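Which bonds have to be made and broken, atom label by atom label, in `N[CH2:8][NH:6][CH:1]=O>>[H]/[N:6]=[CH:8]\N.O=[CH2:1]`? The steps classed with this one are steps that start from one molecule, taken from two public data sets and computed anew; they share one pattern of bonds with it: a carbon-hydrogen bond forms, a carbon-hydrogen bond breaks, a carbon-nitrogen bond breaks and a carbon-nitrogen single bond becomes a double bond. The class takes in which changing bonds share an atom and leaves out all else in a structure; in size the members go up to 10 non-hydrogen atoms.

What is the starting molecule? `N[CH2:8][NH:6][CH:1]=O` is a formamide whose nitrogen N6 carries one hydrogen and an aminomethyl group. C8 is the methylene carbon between N6 and the amino group, and H8 is one of its two hydrogens. C1 is the formyl carbon, doubly bonded to oxygen and bearing one hydrogen of its own.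

Which bonds change, and between which atoms? C8-H8 breaks and C1-H8 forms, which puts H8 on the formyl carbon. N6-C1 breaks in the same step, and C8-N6 rises to a double bond.

What do the reacting atoms form at the saddle point? There C1, H8, C8 and N6 form a ring of four atoms.

What comes out? One molecule gives two. Formaldehyde, `[CH2:1]=O`, has C1 bearing the former H8, its own hydrogen and the oxygen. Formamidine, `[H]/[N:6]=[CH:8]\N`, has the new double bond between C8 and N6: N6 bears one hydrogen, and C8 bears one hydrogen and the amino group.

In this class one molecule passes through the saddle point; its barriers here are measured from the minimum at the reactant end of the path, at B3LYP-D3(BJ)/def2-SVP, gas phase, on that level's own geometries and harmonic frequencies. A barrier with zero-point energy is the electronic barrier plus the change in the energy that vibrations retain at absolute zero. This step's barrier is 68.1 kcal/mol in electronic energy and 64.7 kcal/mol with zero-point energy: a correction of -3.4 kcal/mol. 83 steps counted for the class: a median correction of -4.1 kcal/mol, four in five between -5.1 kcal/mol and -3.6 kcal/mol; this step's correction lies over that range. On a further step of the class take 4.1 kcal/mol off the electronic barrier and keep a margin of 1.0 kcal/mol: that held in at least four of five counted steps. The rule's answer for this step is 64.0 kcal/mol, the calculated barrier 64.7 kcal/mol; they part by 0.7 kcal/mol: inside the margin; the margin is the greater distance from the median to an end of the range, so a step past the end nearer the median may still fall inside it.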